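What happens, bond by bond, in `Cl[C:4]#[N+:2][N-:3]c1ccccc1.COC[C:1]#[CH:9]>>COC[c:1]1[n:3](-c2ccccc2)[n:2][c:4](Cl)[cH:9]1`, and how high is the barrier?

Let us begin with the bonds. Two have to be made: C4-C9 forms and N3-C1 forms. Neither C4-N2 nor C9-C1 is cut in the drawing; both are triple in the reactants, and both stay on as links of the new ring. Read the product around that ring and you meet C1, N3, N2, C4 and C9, five atoms in all. The step drawn here, read from left to right, is a 1,3-dipolar cycloaddition of a nitrile imine to an alkyne. Partner A is `Cl[C:4]#[N+:2][N-:3]c1ccccc1`, which bears N2, N3 and C4, and partner B is `[CH:9]#[C:1]COC`, which bears C1 and C9.

Now look at the groups. On partner A, a chlorine stands on C4 and a phenyl ring on N3. On partner B, C1 carries the methoxymethyl group and C9 carries a hydrogen. Each new bond joins one end of partner A to one end of partner B: C4 meets C9, and N3 meets C1. That leaves some open questions: which of the two new bonds moves first, does the path pause at an intermediate, and how far along does the transition state come?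

Take the sequence. Along the path C4-C9 changes before N3-C1. As for the shape of the path, along the path the bonds change in one stage.

Next, the transition state. The reacting atoms there form a ring of five atoms, and the optimised structure has a single imaginary frequency of 238i cm-1. How long are the new bonds at that point? The calculation finds lengths of 2.34 Å for C4-C9 and 2.62 Å for N3-C1 at the transition state. For comparison, the path ends with a C4-C9 distance of 1.41 Å at the product end of the path and an N3-C1 distance of 1.37 Å.

How far have the bonds come? For this question, by bond order is meant the Wiberg bond order in the IAO basis, by charge the IAO charge, at B3LYP-D3(BJ)/def2-SVP. The two new links show a C4-C9 bond order of 0.19 at the transition state and an N3-C1 bond order of 0.12. Among the bonds already drawn, the computed values are an N2-N3 bond order of 1.43, a C4-N2 bond order of 2.01 and a C9-C1 bond order of 2.68. The two forming bonds have made 12% of their change in bond order on average, and this is an early transition state.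

Now for the energies. For all that comes next, here the level is ωB97M-V/def2-TZVP//B3LYP-D3(BJ)/def2-SVP in the gas phase, energies are told in electronic energy and a barrier is measured from the separated molecules, save where something else is named. How do the frontier orbitals of the two partners line up? The gap from the HOMO of partner A to the LUMO of partner B at B3LYP-D3(BJ)/def2-SVP, 6.7 eV, is larger than the gap from the HOMO of partner B to the LUMO of partner A at B3LYP-D3(BJ)/def2-SVP, 4.9 eV. What does it cost to bend each partner into its shape at the transition state? The electronic distortion energy of partner A at B3LYP-D3(BJ)/def2-SVP in the gas phase, 6.4 kcal/mol, is larger than that of partner B, 2.8 kcal/mol. Set against that cost is an electronic interaction energy of -9.9 kcal/mol between the two distorted partners at the transition state at B3LYP-D3(BJ)/def2-SVP in the gas phase.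

So how high is the barrier you asked about? The calculation puts the step at a barrier of 3.3 kcal/mol at ωB97M-V/def2-TZVP//B3LYP-D3(BJ)/def2-SVP in the gas phase, in electronic energy, above the separated molecules. And where does the step end? The two sides of the drawing are separated by a reaction energy of -118.7 kcal/mol at ωB97M-V/def2-TZVP//B3LYP-D3(BJ)/def2-SVP in the gas phase, in electronic energy, between the separate, relaxed molecules of the two sides.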